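`CC1(C#N)C[C:4](=[O+:3][O-:1])C1`

The reacting carbon C4 is a member of a four-membered carbon ring. Two methylene groups flank it, and the ring carbon across from it carries a methyl group and a cyano group. C4 also bears a chain of two oxygens: O3, formally positive and double-bonded to C4, and the terminal O1, formally negative. The reaction as drawn is `CC1(C#N)C[C:4](=[O+:3][O-:1])C1>>CC1(C#N)C[C:4]2(C1)[O:3][O:1]2`. O1 bonds to C4, so a three-membered ring of C4, O3 and O1 closes, and this ring shares C4 with the four-membered ring. C4-O1 forms, C4-O3 drops to a single bond, and the formal charges disappear. The step drawn here, read from left to right, is a closure of a carbonyl oxide to a dioxirane.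

How high is the barrier of this closure, and which number carries that name? One saddle point yields several correct values. What does each kind of energy make of it, and what does each level of theory make of it?

The level is ωB97M-V/def2-TZVP//B3LYP-D3(BJ)/def2-SVP in the gas phase, the energies are given in electronic energy and a barrier is counted from the reactant at its lowest located minimum, unless something else is named. On that footing the calculation finds a barrier of 17.2 kcal/mol in electronic energy above the reactant at its lowest located minimum at ωB97M-V/def2-TZVP//B3LYP-D3(BJ)/def2-SVP in the gas phase. Zero-point energy is the vibrational energy that a molecule retains in its lowest vibrational state. With this term the closure has a barrier of 16.1 kcal/mol in electronic energy with zero-point energy above the reactant at its lowest located minimum at ωB97M-V/def2-TZVP//B3LYP-D3(BJ)/def2-SVP in the gas phase. The next kind of energy is enthalpy, and here the closure has a barrier of 15.9 kcal/mol in enthalpy above the reactant at its lowest located minimum at ωB97M-V/def2-TZVP//B3LYP-D3(BJ)/def2-SVP in the gas phase. Free energy comes next, and the step shows a barrier of 16.5 kcal/mol in free energy (harmonic, 1 atm) above the reactant at its lowest located minimum at ωB97M-V/def2-TZVP//B3LYP-D3(BJ)/def2-SVP in the gas phase. The other standard state gives a barrier of 16.5 kcal/mol in free energy (harmonic, 1 M) above the reactant at its lowest located minimum at ωB97M-V/def2-TZVP//B3LYP-D3(BJ)/def2-SVP in the gas phase. With the low modes treated after Grimme, the closure has a barrier of 16.4 kcal/mol in free energy (low modes after Grimme, 1 atm) above the reactant at its lowest located minimum at ωB97M-V/def2-TZVP//B3LYP-D3(BJ)/def2-SVP in the gas phase. The matching value for the other standard state is a barrier of 16.4 kcal/mol in free energy (low modes after Grimme, 1 M) above the reactant at its lowest located minimum at ωB97M-V/def2-TZVP//B3LYP-D3(BJ)/def2-SVP in the gas phase.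

Now the geometries stay as they are, and only the level of theory is exchanged. What does each level give? The barrier in electronic energy above the reactant at its lowest located minimum in the gas phase, always with the saddle point and the minima on both sides as optimised at B3LYP-D3(BJ)/def2-SVP, comes to 20.1 kcal/mol at B3LYP-D3(BJ)/def2-SVP, 19.1 kcal/mol at B3LYP-D3(BJ)/def2-TZVP, 19.9 kcal/mol at M06-2X/def2-TZVP, 21.1 kcal/mol at PBE0-D3(BJ)/def2-SVP and 17.2 kcal/mol at ωB97M-V/def2-TZVP. With B3LYP-D3(BJ)/def2-SVP as the reference, M06-2X/def2-TZVP//B3LYP-D3(BJ)/def2-SVP moves the barrier, counted from the reactant at its lowest located minimum, by no more than 0.2 kcal/mol, in electronic energy in the gas phase: the two values count as about the same. With B3LYP-D3(BJ)/def2-SVP as the reference, PBE0-D3(BJ)/def2-SVP//B3LYP-D3(BJ)/def2-SVP moves the barrier, counted from the reactant at its lowest located minimum, by no more than 1.0 kcal/mol, in electronic energy in the gas phase: the two values count as about the same.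

What remains is where the step leads, to the product `CC1(C#N)CC2(C1)OO2`. The path shows a reaction energy that comes to -22.9 kcal/mol in electronic energy between the minima at the two ends of the path at B3LYP-D3(BJ)/def2-SVP in the gas phase. The same path shows a reaction energy that comes to -27.3 kcal/mol in electronic energy between the minima at the two ends of the path at ωB97M-V/def2-TZVP//B3LYP-D3(BJ)/def2-SVP in the gas phase.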